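`Cc1cc(C)c(OC[C@H]2C[C@@H](O)CC(=O)O2)c([C@H:4](Cl)[CH:2]2[CH2:3][CH2:1][CH2:5][CH2:6][CH2:7]2)c1`

A chlorine atom and a methyl-bearing aryl ring sit on C4, the carbon bonded to ring atom C2. Next to C4 on the aryl ring, an ether oxygen leads through a methylene link to a lactone ring with a hydroxyl group. The whole molecule is `Cc1cc(C)c(OC[C@H]2C[C@@H](O)CC(=O)O2)c([C@H:4](Cl)[CH:2]2[CH2:3][CH2:1][CH2:5][CH2:6][CH2:7]2)c1`. The moving part is the carbocycle C2-C7-C6-C5-C1-C3, whose only substituent is C4 on C2.

No bond forms or breaks: this is a cyclohexane ring moving out of its chair. From the chair the ring passes to a twist-boat. The neural network potential OrbMol v2 provided both energies and geometries. C4 on C2 is equatorial in the starting chair.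

Shown only the drawing and the motion, the forecaster took plain cyclohexane as the baseline, as the ring was unfused and carried one substituent. It reasoned that leaving the chair forced four ring atoms towards planarity through a half-chair-like crest, where eclipsed carbon-carbon bonds and opened ring angles set the barrier. The end form, it judged, kept some eclipsing and gained flagpole-like contact, which left it well above the chair. It thought C4 could stay in an outward-pointing site throughout, with pseudorotation letting the path choose a twist form that kept this group out of flagpole and axial-like sites. The crowded C4 had gauche contacts with C7 and C3, which flattening near C2 could ease while eclipsing about the C2-C4 bond could add strain, and it took these to cancel roughly, with a small net penalty on the barrier. Treating the lactone and its hydroxyl as remote and the aryl group as rotating little, it committed to a barrier and an end energy near those of the parent ring.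

The potential mimics ωB97M-V in def2-TZVPD. The calculation follows the ring atoms C2, C7, C6, C5, C1 and C3 along the path, with every bond of the aryl ring, the ether link and the lactone kept as drawn. Counting starts at the starting form, with gas-phase electronic energy. The step requires a climb of 11.3 kcal/mol to the saddle point. A single starting conformer underlies the barrier. On the barrier the forecaster gave 10.8 kcal/mol, which is 0.5 kcal/mol too low. The step ends 5.5 kcal/mol above its start. The guess for end minus start, 5.9 kcal/mol, turned out 0.4 kcal/mol too high. At the top the total pucker of the ring comes to 0.59 Å; it is 0.57 Å in the chair and 0.79 Å in the twist-boat. The energy profile closes with 5.8 kcal/mol for the reverse step. This is the first leg of a ring inversion; the way on to the other chair was not computed.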